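In `C[C@@:2](N)([OH:9])[C:7](N)(O)[OH:6]>>C[C@:2](N)([OH:6])[C:7](N)(O)[OH:9]`, the bonds C7-O9 and C2-O6 have to be made and the bonds C7-O6 and C2-O9 have to be broken; what barrier does the calculation find for this step, and where does that barrier stand among steps of its kind?

This step is classed by the bonds that change in it: two carbon-oxygen bonds form and two carbon-oxygen bonds break; the other members are steps that start from one molecule, taken from two public data sets and computed anew, that share this pattern. In the steps of one class the same bonds change and the same ones share an atom; the members have at most 9 non-hydrogen atoms.

The reactant is one neutral open-chain molecule built on two joined carbon atoms, C2 and C7. C2 bears a methyl group, an amino group and the hydroxyl oxygen O9, and with C7 as its fourth neighbour it is a stereocentre. C7 bears three heteroatoms: the nitrogen of an amino group, the hydroxyl oxygen O6 and the oxygen of a second hydroxyl group, which has no label and is no reacting atom. With two hydroxyl groups on it, C7 is no stereocentre. The reacting atoms C2, O9, C7 and O6 form a ring of four atoms at the saddle point. The product has the new bonds C2-O6 and C7-O9: C2 now bears O6 in place of O9, and C7 bears O9 in place of O6. Its drawing lists the neighbours of C2 in the order of the reactant, methyl, amino, oxygen and C7, with the opposite chirality mark, and C2 has the opposite configuration.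

The geometries come from B3LYP-D3(BJ)/def2-SVP; the barriers, electronic energies in the gas phase, count from the minimum at the reactant end of the path. Between B3LYP/def2-SVP and B3LYP-D3(BJ)/def2-SVP this step's barrier moves by -0.5 kcal/mol: from 81.2 kcal/mol to 80.7 kcal/mol. The class's own record, 127 steps computed alike: a median move of -0.3 kcal/mol, eight of ten from -0.6 kcal/mol to 0.0 kcal/mol: this step lies inside that span. From B3LYP/def2-SVP to B3LYP-D3(BJ)/def2-SVP the class hardly moves in the median, by -0.3 kcal/mol; a next step of this class computed alike is best given the allowance: 0.3 kcal/mol around its barrier at B3LYP/def2-SVP with the median added, which held for eight of ten or more of the counted steps. With nothing added this step's barriers at B3LYP/def2-SVP and at B3LYP-D3(BJ)/def2-SVP lie 0.5 kcal/mol apart; adding the median gives 80.9 kcal/mol and leaves 0.2 kcal/mol: within the allowance. This step belongs to the 127 steps counted.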